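The bonds to be made and broken are named by the atom labels of the reaction as drawn: `COC(=O)O[C:1]1=[C:2](Cl)[C@@H:6]2CC[C@H:9]1[C:4]2=[O:3]>>COC(=O)O[C:1]1=[CH:9]CC[CH:6]=[C:2]1Cl.[C-:4]#[O+:3]`. The step drawn here, read from left to right, is a cheletropic loss of carbon monoxide from a cyclic ketone to a diene.

What is the reactant? It is a bicyclic ketone with a skeleton of seven carbons. The carbonyl carbon C4 forms a one-atom bridge between C6 and C9, and each of these two bridgeheads bears one hydrogen. Two further bridges link C6 and C9: a pair of methylene groups, and the alkene carbons C2 and C1.

What sits on the alkene carbons? C1 bears the oxygen of a methyl carbonate group, and C2 bears a chlorine.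

Which bonds break? C6-C4 and C9-C4 break, and C4 leaves with O3 as carbon monoxide. C4-O3 is a double bond in the ketone and a triple bond in carbon monoxide.

Which bonds form between atoms that were apart? None does.

What changes in the six-membered ring of carbons? C6-C2 rises to a double bond, and C1-C9 rises to a double bond. C2-C1 drops to a single bond.

As its zero a barrier has the reactant at its lowest located minimum; the barriers told here are electronic energies, all at B3LYP-D3(BJ)/def2-SVP; nothing was optimised in a solvent model: the gas-phase geometries are kept, and the energy in such a model is computed on them as they are. From the gas phase to a conductor-like polarizable continuum model of acetonitrile this step's barrier goes from 34.7 kcal/mol to 35.3 kcal/mol, and the shift is +0.6 kcal/mol. Looking at all 453 counted steps of this class, the median shift of the barrier is +1.9 kcal/mol; eight of ten lie between +1.0 kcal/mol and +2.4 kcal/mol; this step belongs to those counted and lies below that span. If a further step of this class is in question, its barrier in the gas phase plus 1.9 kcal/mol stands for the one in the conductor-like model of acetonitrile, the margin being 0.9 kcal/mol, the farthest that the span runs from its median; that margin is on the change of medium alone. With this step's own numbers the rule reads 34.7 kcal/mol plus 1.9 kcal/mol, or 36.6 kcal/mol; in the conductor-like model of acetonitrile the calculation finds 35.3 kcal/mol, a distance of 1.3 kcal/mol, outside the margin; had nothing been added, only 0.6 kcal/mol would lie between the two: this step is served better without the rule.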